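At the reactant end of the path, before any bond has started to change, the molecule is `COC(=O)O[C:5]1=[CH:2][C@:7](C)([C:1](=O)OC)[CH:9]=[CH:8]1`. At the other end of the path stands `COC(=O)O[C:5]1=[CH:8][CH:9]=[C:7](C)[C@H:2]1[C:1](=O)OC`. The step drawn here, read from left to right, is a [1,5]-sigmatropic shift of an acyl group around a cyclopentadiene ring.

Take the reactant around its ring. Five carbons make up the ring: C5, C2, C7, C9 and C8. C5 and C2 share one ring double bond, C9 and C8 share the other, and C7 is the one ring carbon with no double bond. C7 is drawn as a stereocentre and holds two groups besides its ring neighbours: a methyl group and a methyl ester group. The ester is attached through its carbonyl carbon, C1. The ring neighbours of C7 are C2 and C9, and each of them bears one hydrogen. C8 bears one hydrogen as well. C5 is bonded to C2 and C8 and bears the oxygen of a methyl carbonate group.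

What moves is the ester group. The bond C1-C7 breaks and the new bond C1-C2 forms, so C1 passes from one ring carbon to its neighbour, and the ester group arrives whole, still attached through C1. The ring bonds shift in the same step. C2-C5 drops to a single bond, and C8-C9 drops to a single bond. C7-C9 rises to a double bond, and C5-C8 rises to a double bond.

Now read the product at the same atoms. C2 has four single bonds, to C1, C5, C7 and its hydrogen, and it is the stereocentre of the product. C7 keeps its methyl group and is now doubly bonded to C9. C5 keeps the carbonate oxygen and is now doubly bonded to C8. So the carbon that the ester group leaves carries a methyl group, and the carbon that receives it carries a hydrogen and stands next to the carbon with the carbonate oxygen.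

Counted from the minimum at the reactant end of the path, the energies are electronic, at B3LYP-D3(BJ)/def2-SVP in the gas phase; how far a bond has come is measured by the share made of its change in Wiberg bond order from end to end of the path. The barrier comes to 28.7 kcal/mol, the reaction energy to -4.9 kcal/mol. The saddle point has C1-C2 at 1.85 Å (bond order 0.45) and C1-C7 at 1.87 Å (bond order 0.45). At the saddle point the two forming and breaking bonds have come 50% of their way on the mean; its class, 184 steps computed alike, has a median of 49%, with eight of ten from 48% to 52%: this step lies inside that span. Of these steps the half with a reaction energy of -2.7 kcal/mol or under has its saddle points at a median of 49%, the other half at 50%: within a point of each other: in this class the two halves do not part; this step is of the half with the lower reaction energies. Beside two other classes computed alike, from the most downhill on, each with its median reaction energy and the median of how far the bonds have come at its saddle points: 61 steps of the kind a 1,3-dipolar cycloaddition of a nitrile sulfide to a nitrile: -51.8 kcal/mol, 19%; 2,211 steps of the kind a Claisen-type [3,3]-sigmatropic rearrangement of an allyl vinyl or allyl aryl ether, sulfide or amine: -16.3 kcal/mol, 44%; this step's own class, 184 steps: -2.7 kcal/mol, 49%. A next step of this step's class has 3 points to allow for around the class's median: eight of ten or more of its steps keep within that.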